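`COC(=O)C[N+:6](=[CH2:9])[O-:3].CC/[CH:1]=[CH:8]/C=O`

An ester group stands one methylene away from N6 and a formyl group stands on C8 in the reaction as drawn: `COC(=O)C[N+:6](=[CH2:9])[O-:3].CC/[CH:1]=[CH:8]/C=O>>CC[C@@H:1]1[O:3][N:6](CC(=O)OC)[CH2:9][C@H:8]1C=O`. The step drawn here, read from left to right, is a 1,3-dipolar cycloaddition of a nitrone to an alkene. The nitrone has C9 as a methylene end, doubly bonded to N6, which carries a formal positive charge. O3 is singly bonded to N6 and carries a formal negative charge. The third substituent on N6 is a methylene group joined to the carbonyl carbon of a methyl ester. The other reactant is an unsaturated aldehyde with a chain of five carbons. In it, C1 carries an ethyl group and one hydrogen, C8 carries the formyl group and one hydrogen, and these two groups stand trans across the C8-C1 double bond. The product is an isoxazolidine, a five-membered ring of O3, N6, C9, C8 and C1 with no formal charges. C9-C8 is a new bond, and O3-C1 is another. C9-N6 drops to a single bond, and C8-C1 drops to a single bond. C1 and C8 are drawn as stereocentres with a defined configuration. The energies are electronic, in the gas phase; the two levels differ in how the energy is computed, not in the structures: the geometries are those of B3LYP-D3(BJ)/def2-SVP; a reaction energy is the difference between the separate, relaxed molecules of the two sides. This step's reaction energy reads -22.4 kcal/mol at B3LYP/def2-SVP and -31.8 kcal/mol at B3LYP-D3(BJ)/def2-SVP; the shift is -9.4 kcal/mol. For this class (482 counted steps), shifts run from -9.0 kcal/mol to -6.1 kcal/mol in eight cases of ten, with a median of -7.4 kcal/mol; this step, one of those counted, lies under that span. For a further step in this class, the estimate of the reaction energy at B3LYP-D3(BJ)/def2-SVP is the value at B3LYP/def2-SVP less 7.4 kcal/mol, give or take 1.6 kcal/mol (how far that span reaches from its median); that margin is on the change of level alone. This step by the rule: -22.4 kcal/mol less 7.4 kcal/mol comes to -29.8 kcal/mol, where B3LYP-D3(BJ)/def2-SVP gives -31.8 kcal/mol; the two values lie 2.0 kcal/mol apart, outside the margin.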